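`COc1ccc([C:9]#[N+:3][S-:8])cc1.C[C:5]#[C:1]Br`

The bonds to be made are C9-C1 and S8-C5, and the reaction as drawn is `COc1ccc([C:9]#[N+:3][S-:8])cc1.C[C:5]#[C:1]Br>>COc1ccc(-[c:9]2[n:3][s:8][c:5](C)[c:1]2Br)cc1`. As drawn, from left to right, this step is a 1,3-dipolar cycloaddition of a nitrile sulfide to an alkyne.

No atom leaves in this step, and no bond is drawn as breaking outright. Every atom of the two molecules ends up in the one product, and what changes is how they are joined.

One molecule is the nitrile sulfide, `COc1ccc([C:9]#[N+:3][S-:8])cc1`. Read along its reacting chain: C9 is triple-bonded to N3, N3 is bonded to S8, and S8 stands at the end of the chain with no other neighbour. N3 carries a formal positive charge and S8 a formal negative one. C9 has one further neighbour, a carbon of a benzene ring, and that ring bears a methoxy group on the carbon opposite the point where C9 is attached. So the group on this end of the chain is a para-methoxyphenyl ring, and no hydrogen stands on any of the three atoms C9, N3 or S8.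

The other molecule is the alkyne, `C[C:5]#[C:1]Br`. Its triple bond is C1-C5. C1 bears a bromine atom and C5 bears a methyl group, so neither alkyne carbon has a hydrogen on it.

The product is `COc1ccc(-[c:9]2[n:3][s:8][c:5](C)[c:1]2Br)cc1`. Its five-membered ring runs C9, N3, S8, C5, C1 and back to C9. C9-C1 joins the carbon of the nitrile sulfide to the bromine-bearing carbon of the alkyne, and S8-C5 joins the sulfur to the methyl-bearing carbon. The nitrogen-sulfur bond stays in place and becomes part of the ring. The triple bonds C9-N3 and C1-C5 both end up as bonds inside the new ring.

Around that ring the groups stand as follows: the para-methoxyphenyl ring on C9, the bromine atom on C1, the methyl group on C5. N3 and S8 carry no group at all. The bromine atom therefore stands on the ring carbon between the two carbons that bear the other groups.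

Energies are electronic, at B3LYP-D3(BJ)/def2-SVP in the gas phase, counted from the complex of the two partners; how far a bond has come means the share made of its change in Wiberg bond order between the path's two ends. The step has a barrier of 17.3 kcal/mol and a reaction energy of -72.2 kcal/mol. The saddle point has C9-C1 at 2.38 Å (bond order 0.20) and S8-C5 at 2.70 Å (bond order 0.23). The 205 steps of its class, computed alike, have a median of 18% for how far the two forming bonds have come at the saddle point, and eight of ten lie between 16% and 20%; here it is 18% on the mean: this step lies inside that span. Of these steps the half with a reaction energy of -75.4 kcal/mol or under has its saddle points at a median of 17%, the other half at 19%: in this class the bonds have come less far at the saddle points of the more downhill steps; this step is of the less downhill half. Its class beside two others computed alike, in the order of their median reaction energies; each gives that median and the median of how far the bonds have come at the saddle points: this step's own class, 205 steps: -75.4 kcal/mol, 18%; 37 steps of the kind a transfer of two hydrogens from formic acid to an imine, drawn as one step: -17.3 kcal/mol, 50%; 54 steps of the kind an ester pyrolysis (syn elimination of an acid from a carboxylic or carbonic ester): +9.6 kcal/mol, 53%. Within 2 points of the median of this step's class: there lie eight of ten or more of its steps, and so much a next step of the class has to allow for; less far the more downhill that next step is. B3LYP-D3(BJ)/def2-SVP puts this step's reaction energy too high: on the same geometries ωB97M-V/def2-TZVP gives -81.2 kcal/mol. At ωB97M-V/def2-TZVP the median reaction energy for this step's class would be about -83 kcal/mol in place of -75.4 kcal/mol.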